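Where on its path does the saddle point of this step lie, and does the step go with its class?

Two bonds have to be made in `C1CCC([C:5]([CH:7]=[C:6]=[O:8])=[O:10])C1.C[C:1]#[CH:9]>>C[c:1]1[c:6](=[O:8])[cH:7][c:5](C2CCCC2)[o:10][cH:9]1`: O10-C9 and C6-C1. No bond has to break outright; every other change is a change of bond order. Before following those changes, let us put names to the molecules. On the left stands `C1CCC([C:5]([CH:7]=[C:6]=[O:8])=[O:10])C1`. In it, O10 is the oxygen of a ketone and C5 is the carbon of that ketone. C7 is a carbon with one hydrogen, joined to C5, and C6 is the central carbon of a ketene, with O8 on it. The partner is `C[C:1]#[CH:9]`, which is propyne: C1 is its inner alkyne carbon and C9 its terminal one. On the right stands `C[c:1]1[c:6](=[O:8])[cH:7][c:5](C2CCCC2)[o:10][cH:9]1`. As drawn, from left to right, this step is a [4+2] cycloaddition of an alpha-oxoketene with an alkyne to a 4H-pyran-4-one.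

Now walk round the atoms. The oxoketene offers a chain of four atoms: O10, C5, C7 and C6. The alkyne offers two atoms, C9 and C1. The two ends of the chain are O10 and C6. O10 bonds to the terminal carbon C9, and C6 bonds to the inner carbon C1. The product as drawn therefore has a six-membered ring, which runs O10, C5, C7, C6, C1, C9 and back to O10.

Inside the chain the bonds shift. C5-C7 rises to a double bond. O10-C5 drops to a single bond, and so does C7-C6. The triple bond C9-C1 ends as a double bond of the new ring. C6 ends as the ketone carbon of the ring, carrying O8, and O10 ends as the ring oxygen between C5 and C9.

Now the groups at the reacting atoms. C5 bears a cyclopentyl group, joined through one of its ring carbons, and that group stays on C5 in the product, next to the ring oxygen. C7 bears a hydrogen and ends between C5 and C6. C6 bears no hydrogen and no carbon group. C1 bears the methyl group of the alkyne, which ends next to the ketone carbon C6. C9 bears a hydrogen, which ends on the ring carbon next to O10.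

How far a bond has come means the share that it has made of its change in Wiberg bond order between the path's two ends; energies are electronic, at B3LYP-D3(BJ)/def2-SVP, in the gas phase, counted from the complex of the two partners. 21.7 kcal/mol is the barrier, -58.2 kcal/mol the reaction energy. The saddle point has O10-C9 at 2.19 Å (bond order 0.20) and C6-C1 at 2.14 Å (bond order 0.31). At the saddle point the two forming bonds have come 23% of their way on the mean; its class, 244 steps computed alike, has a median of 24%, with eight of ten from 15% to 27%: this step lies inside that span. Halved at the median of their reaction energies, -58.4 kcal/mol, these steps show a median of 23% at the saddle points of the more downhill half and of 25% in the other half: in this class the bonds have come less far at the saddle points of the more downhill steps; this step is of the less downhill half. Its class beside two others computed alike, in the order of their median reaction energies; each gives that median and the median of how far the bonds have come at the saddle points: this step's own class, 244 steps: -58.4 kcal/mol, 24%; 97 steps of the kind a ring closure of an N-acyl nitrile imine to a 1,3,4-oxadiazole: -31.8 kcal/mol, 16%; 36 steps of the kind a [2+2] cycloreversion of a beta-lactam to an alkene and an isocyanate: +13.8 kcal/mol, 66%. In 0 of every 100 steps of this step's class the bond that stands in O10-C9's place is further along at the saddle point than the one in C6-C1's, in 67 the other way round; in 33 the two are level or no call can be made; for this step no call can be made. In this step's class the bonds have come within 9 points of the class's median in eight of ten or more of the steps: so much to allow for on a next step of the class; less far the more downhill that next step is. At the more reliable ωB97M-V/def2-TZVP the median reaction energy for the ring closure of an N-acyl nitrile imine to a 1,3,4-oxadiazole would be about -41 kcal/mol in place of -31.8 kcal/mol.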